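When boron and its hydrogen add across this triple bond, which of the two new bonds has come further by the top of the climb?

The step as drawn is `Fc1cccc([C:7]#[CH:2])c1.C1CO[BH:3]O1>>Fc1cccc(/[CH:7]=[CH:2]/[B:3]2OCCO2)c1`.

As drawn, from left to right, this step is a hydroboration of an alkyne by a free monomeric borane, boron and hydrogen adding to one side over four centres.

Partner A is `[CH:2]#[C:7]c1cccc(F)c1`, which bears C2 and C7, and partner B is `[BH:3]1OCCO1`, which bears B3 and H3.

Start with what the drawing shows. Partner A is a benzene ring with fluorine meta to the alkyne. C7 carries that ring, and C2 is the open end of the alkyne, carrying only its own hydrogen. Partner B is a five-membered ring with boron between two oxygens, and that boron holds a single hydrogen. Two bonds form, C2-B3 and C7-H3, and one breaks, B3-H3. Boron ends up on the open end of the alkyne, and H3 ends up on the carbon that carries the ring.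

That leaves several open questions. Does boron take hold of C2 while H3 still sits on boron? How much of B3-H3 remains at the saddle point? Does anything happen on the way, or is there a single crossing?

The optimised structure has lengths of 1.76 Å for C2-B3 and 1.70 Å for C7-H3 and 1.27 Å for B3-H3 at the transition state. The two ends of the path give the scale: a B3-H3 distance of 1.20 Å at the reactant end of the path, then a C2-B3 distance of 1.54 Å at the product end of the path and a C7-H3 distance of 1.10 Å.

Distances alone make poor progress marks across different kinds of bond, so bond orders come next. By bond order is meant the Wiberg bond order in the IAO basis, by charge the IAO charge, at B3LYP-D3(BJ)/def2-SVP. C2-B3 has covered 51% of the way to its product bond order at the transition state, while C7-H3 has covered 17% of the way to its product bond order. C2-B3 is further along than C7-H3 at the transition state, because the bond order of C2-B3 at the transition state, 0.53, is larger than that of C7-H3, 0.16. For the bond being broken, B3-H3 has covered 31% of the way to its product bond order at the transition state. On average the three forming and breaking bonds stand at 33% of their change in bond order, and the transition state is early. The path runs in one stage.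

What moves at the crossing itself? The saddle point has a single imaginary frequency of 655i cm-1, and of the stretching of the three forming and breaking bonds in the imaginary mode, C7-H3 makes up 81%.

Which partner gives electrons? Partner A has given up 0.21 e of charge at the transition state, and partner B has taken up 0.21 e of charge at the transition state.

Now for the energies. Unless something else is named, an energy here is a free energy (low modes after Grimme, 1 atm) at ωB97M-V/def2-TZVP on geometries from B3LYP-D3(BJ)/def2-SVP in the gas phase and a barrier is counted from the complex of the two partners. How high is the climb? The calculation gives a 40.7 kcal/mol barrier at ωB97M-V/def2-TZVP//B3LYP-D3(BJ)/def2-SVP in the gas phase, in free energy (low modes after Grimme, 1 atm), above the complex of the two partners.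

What does it cost to bend each partner into shape? The electronic distortion energy of partner A at B3LYP-D3(BJ)/def2-SVP in the gas phase, 9.8 kcal/mol, is smaller than that of partner B, 26.7 kcal/mol. The 9.8 kcal/mol of electronic energy to distort partner A, the 26.7 kcal/mol of electronic energy to distort partner B and the electronic interaction energy of -3.6 kcal/mol between them add up to the barrier of 32.9 kcal/mol in electronic energy above the separated molecules at B3LYP-D3(BJ)/def2-SVP in the gas phase.

Where does the step end? The path closes with a -41.2 kcal/mol reaction energy at ωB97M-V/def2-TZVP//B3LYP-D3(BJ)/def2-SVP in the gas phase, in free energy (low modes after Grimme, 1 atm), between the minima at the two ends of the path.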